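`Cl[C:4]#[N+:8][O-:6].C[C:5](C)=[N:2]CC#N>>C[C:5]1(C)[O:6][N:8]=[C:4](Cl)[N:2]1CC#N`

`C=C[C:4]#[N+:8][O-:6].C[C:5](C)=[N:2]CC#N>>C=C[C:4]1=[N:8][O:6][C:5](C)(C)[N:2]1CC#N`

As drawn, from left to right, either reaction is a 1,3-dipolar cycloaddition of a nitrile oxide to an imine.

Both reactions use the same imine, `C[C:5](C)=[N:2]CC#N`, in which C5 carries two methyl groups and a double bond to N2, and N2 carries a methylene group bearing the cyano group. Both also use a nitrile oxide, with C4 triply bonded to the positively charged N8, and N8 singly bonded to the negatively charged O6. In each reaction two bonds form: C4-N2 joins the carbon of the nitrile oxide to the imine nitrogen, and O6-C5 joins the oxygen of the nitrile oxide to the imine carbon. C4-N8 drops to a double bond, and N2-C5 drops to a single bond. The one group that differs stands on C4: a chlorine atom in the chloro member, a vinyl group in the vinyl member. It sits directly on an atom that gains a bond, and the drawing shows no bond of that group being made or broken. Each product is a neutral five-membered ring that runs through C4, N2, C5, O6 and N8, with the cyanomethyl group on N2.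

The geometries come from B3LYP-D3(BJ)/def2-SVP for both kinds of energy, the harmonic frequencies from the same level; either member's barrier starts from the separated molecules; all barriers here come from one level, B3LYP-D3(BJ)/def2-SVP, in the gas phase; which barrier is the lower is said only for gaps over 1.0 kcal/mol; to get the zero-point-corrected energy, the harmonic vibrations' zero-point energy is added to the electronic energy.

In electronic energy, the chloro member has a barrier of 2.2 kcal/mol and the vinyl member one of 4.2 kcal/mol; the gap is 2.0 kcal/mol, and the lower barrier is the chloro member's.

In the zero-point-corrected energy the calculation gives 3.0 kcal/mol for the chloro member and 5.2 kcal/mol for the vinyl member; between the two lies a gap of 2.2 kcal/mol, the chloro member being the lower.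

Between electronic energy and the zero-point-corrected energy the two barriers move by +0.8 kcal/mol (the chloro member) and +1.0 kcal/mol (the vinyl member); the vinyl member's barrier less the chloro member's makes a gap of +2.0 kcal/mol before the change and of +2.2 kcal/mol after, a move of 0.2 kcal/mol.

For the 70 pairs counted in this class, which 61 reactions make up, a gap moves by 0.4 kcal/mol in the median where a barrier moves by 1.0 kcal/mol (sizes alone), and by 0.7 kcal/mol or less in eight pairs of ten; where the gap is called in electronic energy, in 59 pairs, the order holds in the zero-point-corrected energy in 58, turns in none and is too close to call in 1; this pair is one of those counted.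

Where a further pair of the class comes in, the gap in the zero-point-corrected energy is estimated as the gap in electronic energy, plus or minus 0.7 kcal/mol in eight cases of ten; against a gap's 0.4 kcal/mol, a barrier's own median move is 1.0 kcal/mol: twice as much or more; these numbers are on the change of the kind of energy alone, not on how true the harmonic treatment is.

Worked on this pair: a move of 0.2 kcal/mol, within the 0.7 kcal/mol that eight of ten keep; the chloro member has the lower barrier in electronic energy and in the zero-point-corrected energy alike: the order holds.

How often such an estimate holds was counted on some computed cases of the class; for further cases it may hold less often.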